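What has to be known about a barrier before anyone quotes it? Start with the drawing: `O=[S@@:8](c1ccccc1)[O:6][CH2:4][C:7]#[C:3]c1ccco1>>O=[S@@:8](c1ccccc1)(=[O:6])[C:3](c1ccco1)=[C:7]=[CH2:4]`. On the left, S8 carries a phenyl group, an oxo oxygen and O6. From O6 the chain runs to the methylene carbon C4, then to the alkyne carbon C7, which is triple-bonded to C3, and C3 bears a furan ring. S8 and C3 are therefore linked through O6, C4 and C7 before anything happens. On the right, C3 holds the furan ring and S8, the chain C3, C7, C4 is an allene, and O6 is a second oxo oxygen on S8. Reading across, C3-S8 forms and C4-O6 breaks. C7-C4 rises to a double bond, O6-S8 rises to a double bond, and C3-C7, triple on the left, is double on the right. At the transition state the reacting atoms form a ring of five atoms. The step drawn here, read from left to right, is a [2,3] rearrangement of a propargyl sulfinate to an allenyl sulfone.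

A name gives no height. How high is the saddle point, counted from where, and by which method? Each of these has to be pinned down before a number means anything. Here the level is ωB97M-V/def2-TZVP//B3LYP-D3(BJ)/def2-SVP in the gas phase, energies are told in electronic energy and a barrier is measured from the reactant at its lowest located minimum, save where something else is named. The calculation finds a 25.4 kcal/mol barrier above the reactant at its lowest located minimum, in electronic energy at ωB97M-V/def2-TZVP//B3LYP-D3(BJ)/def2-SVP in the gas phase.

Now the zero. Does the path begin at that lowest minimum, or at a minimum of its own? The path's own starting point yields a 24.5 kcal/mol barrier above the minimum at the reactant end of the path, in electronic energy at ωB97M-V/def2-TZVP//B3LYP-D3(BJ)/def2-SVP in the gas phase.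

Next, the method. Keep the geometries fixed and change the way the energy is evaluated: what comes out? On the geometries optimised at B3LYP-D3(BJ)/def2-SVP, the saddle point's and those of the minima on both sides, the barrier in electronic energy above the reactant at its lowest located minimum in the gas phase comes to 31.6 kcal/mol at B3LYP-D3(BJ)/def2-SVP, 33.9 kcal/mol at M06-2X/6-311+G(d,p), 32.3 kcal/mol at ωB97X-D/def2-SVP and 25.4 kcal/mol at ωB97M-V/def2-TZVP. A sceptic then takes the geometry's own level as the yardstick and asks for each shift in turn. With B3LYP-D3(BJ)/def2-SVP as the reference, M06-2X/6-311+G(d,p)//B3LYP-D3(BJ)/def2-SVP gives a barrier, counted from the reactant at its lowest located minimum, that is 2.3 kcal/mol higher, in electronic energy in the gas phase. With B3LYP-D3(BJ)/def2-SVP as the reference, ωB97X-D/def2-SVP//B3LYP-D3(BJ)/def2-SVP moves the barrier, counted from the reactant at its lowest located minimum, by no more than 0.7 kcal/mol, in electronic energy in the gas phase: the two values count as about the same.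

Where does the step lead? The step ends with a 1.2 kcal/mol reaction energy between the minima at the two ends of the path, in electronic energy at B3LYP-D3(BJ)/def2-SVP in the gas phase. The same step ends with a -11.7 kcal/mol reaction energy between the minima at the two ends of the path, in electronic energy at ωB97M-V/def2-TZVP//B3LYP-D3(BJ)/def2-SVP in the gas phase.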